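`CC(C)(C)OC(=O)[CH:4]=[N+:7]=[N-:5].C[C:3]#[C:6]C(F)F`

Let us begin with the ring of five atoms in which the bonds change: C4, N7, N5, C6 and C3. We write the reaction out with the tert-butoxycarbonyl group on C4: `CC(C)(C)OC(=O)[CH:4]=[N+:7]=[N-:5].C[C:3]#[C:6]C(F)F>>CC(C)(C)OC(=O)[C@H:4]1[N:7]=[N:5][C:6](C(F)F)=[C:3]1C`. The molecule `C[C:3]#[C:6]C(F)F` brings C3, which carries a methyl group, and C6, which carries a difluoromethyl group. C4-C3 forms, N5-C6 forms, and the ring closes. The product has N7 and N5 joined by a double bond, and C6 and C3 joined by a double bond, while C4-N7 has dropped from a double to a single bond.

Now we change one thing, the group on C4, and put a trimethylsilyl group there: `C[Si](C)(C)[CH:4]=[N+:7]=[N-:5].C[C:3]#[C:6]C(F)F>>C[Si](C)(C)[C@H:4]1[N:7]=[N:5][C:6](C(F)F)=[C:3]1C`. The change sits directly on a reacting atom, one that gains a bond. N5 lies further off: it is joined to N7, and N7 to C4.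

So we have some questions for the board. What does this swap do to the barrier? Does it show up in the new bond at C4, or in the new bond at N5? Which reacting atoms change their charge, and which of those charges goes with the barrier?

Let us fix our conventions for the energies: the level is ωB97M-V/def2-TZVP//B3LYP-D3(BJ)/def2-SVP in the gas phase, the energies are given in electronic energy and a barrier is counted from the complex of the two partners, unless something else is named. Turning to the two members, going from the trimethylsilyl member to the tert-butoxycarbonyl member raises the barrier in electronic energy above the complex of the two partners at ωB97M-V/def2-TZVP//B3LYP-D3(BJ)/def2-SVP in the gas phase by 2.9 kcal/mol, from 21.7 kcal/mol to 24.6 kcal/mol.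

Now we look inside the two transition states, and for them the charges are IAO charges and the bond orders are of Wiberg's kind, in the IAO basis, at B3LYP-D3(BJ)/def2-SVP. As for their position on the path, the transition state is early in both members. We start at the atom that carries the group, with C4-C3, and here the two members are about the same in the C4-C3 distance and the charge on C6, all at the transition state. Then we move across the ring to N5-C6. How long is that bond in each member? In the calculation, N5-C6 at the transition state of the trimethylsilyl member, 2.27 Å, is longer than that bond at the transition state of the tert-butoxycarbonyl member, 2.19 Å.

Where does each step end, once the ring is closed? Here the reaction energy in electronic energy between the minima at the two ends of the path at ωB97M-V/def2-TZVP//B3LYP-D3(BJ)/def2-SVP in the gas phase for the trimethylsilyl member, -54.7 kcal/mol, is lower than that for the tert-butoxycarbonyl member, -43.3 kcal/mol.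

Back at the transition states, we take the reacting atoms one at a time, beginning with the atom that bears the group. On that atom, the charge on C4 at the transition state of the trimethylsilyl member, -0.42 e, is more negative than that at the transition state of the tert-butoxycarbonyl member, -0.18 e. Across the forming bond, at its partner atom, the charge on C3 at the transition state of the tert-butoxycarbonyl member, 0.00 e, is more positive than that at the transition state of the trimethylsilyl member, -0.03 e. That leaves the terminal nitrogen of the diazo unit, where the charge on N5 at the transition state of the trimethylsilyl member, -0.11 e, is more negative than that at the transition state of the tert-butoxycarbonyl member, -0.05 e.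

Does the charge on N5 go along with the barrier in this pair?

In this pair the lower barrier in electronic energy above the complex of the two partners at ωB97M-V/def2-TZVP//B3LYP-D3(BJ)/def2-SVP in the gas phase goes with the more negative charge on N5 at the transition state.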